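`C[Si](C)(C)C[N+:1]([BH-:3](C)C)=[CH2:8]`

Study note, straight from the drawing: N1 carries a trimethylsilylmethyl group and a double bond to C8, B3 carries two methyl groups and H3, and N1 and B3 are bonded to each other. The step as drawn: `C[Si](C)(C)C[N+:1]([BH-:3](C)C)=[CH2:8]>>C[Si](C)(C)C[N:1]([B:3](C)C)[CH3:8]`.

The step drawn here, read from left to right, is a hydride shift from boron to carbon in the Lewis adduct of a borane and an imine. The step starts from the Lewis adduct of the borane and the imine, and the B-N bond stays; the saddle point and the path are computed here for that adduct alone, in the gas phase.

Start with the adduct. C8 is a terminal methylene carbon with two hydrogens of its own. The silicon stands two bonds from N1, with a methylene carbon between them. N1 has three neighbours and bears the formal plus charge, and B3 has four neighbours and bears the formal minus charge, so the adduct is neutral overall. H3 passes from B3 to C8: H3-C8 forms and B3-H3 breaks. C8-N1 drops to a single bond. In the product, C8 is a methyl carbon on N1, with H3 as its third hydrogen. Neither N1 nor B3 carries a formal charge there. B3 has three neighbours in the product: N1 and the two methyl carbons.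

The barriers told here are electronic energies, all at B3LYP-D3(BJ)/def2-SVP; as its zero a barrier has the reactant at its lowest located minimum; the structures are the gas-phase ones throughout, and a solvent model is laid on them in single-point calculations. This step's barrier is 29.5 kcal/mol in the gas phase and 30.4 kcal/mol in a conductor-like polarizable continuum model of toluene, a shift of +0.9 kcal/mol with the change of medium. In the class as counted, 108 steps, the same change of medium shifts the barrier by +1.4 kcal/mol in the median, and by +1.0 kcal/mol to +1.8 kcal/mol in eight of ten; this step, itself counted, lies below that span. Turning to a further step of this class, to get the barrier in the conductor-like model of toluene, add 1.4 kcal/mol to the one in the gas phase, the margin being 0.4 kcal/mol, the farthest that the span runs from its median; the margin tells how well the one medium's barrier can stand in for the other's, nothing on the continuum model's accuracy. Carried out on this step, the rule gives 29.5 kcal/mol plus 1.4 kcal/mol, that is 30.9 kcal/mol; the calculation in the conductor-like model of toluene gives 30.4 kcal/mol, so that 0.5 kcal/mol lies between the two, outside the margin; with nothing added the gap would be 0.9 kcal/mol.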